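`C/[N:2]=[N+:8](\C)[N-:3]c1ccccc1.C[C:1]#[CH:4]>>C[N:2]1[N:8](C)[N:3](c2ccccc2)[C:1](C)=[CH:4]1`

`C/[N:2]=[N+:8](\C)[N-:3]c1ccccc1Cl.C[C:1]#[CH:4]>>C[N:2]1[N:8](C)[N:3](c2ccccc2Cl)[C:1](C)=[CH:4]1`

Each of the two reactions drawn here, read from left to right, is a 1,3-dipolar cycloaddition of an azimine to an alkyne.

The single change: the 2-chlorophenyl member has a chlorine on the benzene ring at a position that is plain in the phenyl member, and everything else in the two drawings is identical. Where it sits: N3 gains a bond in this reaction, and the benzene ring hangs directly on N3. The chlorine stands on the ring carbon right next to the one bonded to N3, three bonds away from N3.

Now the molecules, same description for both members. The azimine is a chain of three nitrogens. N2 carries a methyl group and a double bond to N8. N8, the central atom, carries the second methyl group and the formal positive charge. N3 carries the formal negative charge and the benzene ring. The partner is propyne: C1 is the internal alkyne carbon with the methyl group, C4 the terminal carbon with its hydrogen.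

Two bonds form, N2-C4 and N3-C1, tying the ends of the nitrogen chain to the two alkyne carbons. As drawn, nothing breaks. N2-N8 drops to a single bond. C4-C1, triple in propyne, is a double bond in the product. Each product is a neutral five-membered ring running N2, N8, N3, C1, C4. Methyl groups stand on N2, N8 and C1, and the benzene ring stays on N3, with its chlorine in the 2-chlorophenyl member.

The geometries come from B3LYP-D3(BJ)/def2-SVP for both kinds of energy, the harmonic frequencies from the same level; all barriers here come from one level, B3LYP-D3(BJ)/def2-SVP, in the gas phase; at 1.0 kcal/mol or less a gap counts as too close to call; for either member a barrier is the height above the separated molecules; a free energy here means 298.15 K and an ideal gas at 1 atm for every molecule; the free energy, unlike the electronic energy, counts that two separate molecules give up free motion to reach one saddle point.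

In electronic energy the calculation gives 11.3 kcal/mol for the phenyl member and 12.2 kcal/mol for the 2-chlorophenyl member, a gap of 0.9 kcal/mol: too close to call.

The phenyl member comes to a barrier of 24.1 kcal/mol in free energy, the 2-chlorophenyl member to one of 25.5 kcal/mol: the phenyl member has the lower barrier, by 1.4 kcal/mol.

Going from electronic energy to free energy, the barrier of the phenyl member moves by +12.8 kcal/mol, that of the 2-chlorophenyl member by +13.3 kcal/mol; taken as the 2-chlorophenyl member's barrier less the phenyl member's, the gap is +0.9 kcal/mol in electronic energy and +1.4 kcal/mol in free energy, a move of 0.5 kcal/mol.

With 532 pairs of 359 reactions of this class counted, the same change of the kind of energy moves a barrier by 13.1 kcal/mol in the median and a pair's gap by 0.5 kcal/mol, sizes without sign; eight of ten gaps move by 1.0 kcal/mol or less; 355 of the pairs have a gap that is called in electronic energy: in free energy the order is kept in 315 of these, turned round in 1 and too close to call in 39; this pair is among those counted.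

As for a further pair of this class, take the gap in electronic energy as the estimate of the gap in free energy, usually to within 1.0 kcal/mol; a single barrier is another matter: its median move, 13.1 kcal/mol, is at least twice the gap's, 0.5 kcal/mol; these numbers are on the change of the kind of energy alone, not on how true the harmonic treatment is.

This pair's own move of the gap, 0.5 kcal/mol, lies within the 1.0 kcal/mol that covers eight cases of ten; too close to call in electronic energy, the pair's order is called in free energy: the phenyl member has the lower barrier.

How often such an estimate holds was counted on some computed cases of the class; for further cases it may hold less often.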